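`C[CH:9]([CH3:2])[S@@+:1](C)[CH-:4]c1ccoc1`

Let us start with what stands on the board. The sulfur S1 carries a positive charge and three carbons: a methyl group, the isopropyl carbon C9 and the carbon C4. C4 bears the negative charge and holds a furan ring. C9 carries a methyl group and the methyl carbon C2, and C2 holds the hydrogen H2.

We write the step out: `C[CH:9]([CH3:2])[S@@+:1](C)[CH-:4]c1ccoc1>>C[CH:9]=[CH2:2].C[S:1][CH2:4]c1ccoc1`. The step drawn here, read from left to right, is an alpha',beta elimination of a free sulfonium ylide over five centres, the ylide carbon taking the beta hydrogen, giving an alkene and a sulfide. Reading the two sides, we see that H2-C4 forms, H2-C2 breaks, C9-S1 breaks and C2-C9 gains double-bond character. Both products are neutral.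

How high is the climb? The forecaster reasoned that the carbanion at C4 would be a strong internal base. It expected H2 to be easy to reach through a cyclic arrangement. The forecaster thought that the positive sulfur and the secondary carbon would already weaken C9-S1. It argued that charge would be quenched progressively and that this would keep the saddle low. The furan ring should make the carbanion a slightly poorer base, and the cyclic arrangement should cost something as well.

For the energy of the whole step, the forecaster reasoned that a zwitterion would collapse into two neutral molecules. It judged that a strong carbon-hydrogen bond and a carbon-carbon pi bond would be gained, and that a weak carbon-sulfur bond and a methyl carbon-hydrogen bond would be lost. The step should therefore run strongly downhill.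

Now we turn to the calculation. The level is ωB97M-V/def2-TZVP//B3LYP-D3(BJ)/def2-SVP in the gas phase, the energies are given in electronic energy and a barrier is counted from the reactant at its lowest located minimum, unless something else is named. For the saddle point we write down a barrier of 22.9 kcal/mol at ωB97M-V/def2-TZVP//B3LYP-D3(BJ)/def2-SVP in the gas phase, in electronic energy, above the reactant at its lowest located minimum. The blind forecast of 19.0 kcal/mol for the barrier in electronic energy above the reactant at its lowest located minimum at ωB97M-V/def2-TZVP//B3LYP-D3(BJ)/def2-SVP in the gas phase was 3.9 kcal/mol too low.

We now walk through the kinds of energy for this same saddle point. With zero-point energy included, we have a barrier of 20.3 kcal/mol at ωB97M-V/def2-TZVP//B3LYP-D3(BJ)/def2-SVP in the gas phase, in electronic energy with zero-point energy, above the reactant at its lowest located minimum. Enthalpy brings us to a barrier of 20.1 kcal/mol at ωB97M-V/def2-TZVP//B3LYP-D3(BJ)/def2-SVP in the gas phase, in enthalpy, above the reactant at its lowest located minimum. Next comes a barrier of 20.2 kcal/mol at ωB97M-V/def2-TZVP//B3LYP-D3(BJ)/def2-SVP in the gas phase, in free energy (harmonic, 1 atm), above the reactant at its lowest located minimum.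

In the treatment of low modes after Grimme, each vibration's entropy lies between that of a harmonic oscillator and that of a free rotor; the softer the vibration, the closer to the rotor, while zero-point energy and enthalpy stay harmonic. That treatment brings us to a barrier of 20.4 kcal/mol at ωB97M-V/def2-TZVP//B3LYP-D3(BJ)/def2-SVP in the gas phase, in free energy (low modes after Grimme, 1 atm), above the reactant at its lowest located minimum. The standard state comes next, and we write a barrier of 20.2 kcal/mol at ωB97M-V/def2-TZVP//B3LYP-D3(BJ)/def2-SVP in the gas phase, in free energy (harmonic, 1 M), above the reactant at its lowest located minimum. Beside it we place a barrier of 20.4 kcal/mol at ωB97M-V/def2-TZVP//B3LYP-D3(BJ)/def2-SVP in the gas phase, in free energy (low modes after Grimme, 1 M), above the reactant at its lowest located minimum.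

Where does the step lead? The path closes with a -26.7 kcal/mol reaction energy at ωB97M-V/def2-TZVP//B3LYP-D3(BJ)/def2-SVP in the gas phase, in electronic energy, between the minima at the two ends of the path. We also note a -28.7 kcal/mol reaction energy at B3LYP-D3(BJ)/def2-SVP in the gas phase, in electronic energy, between the minima at the two ends of the path. Finally we take a -23.1 kcal/mol reaction energy at ωB97M-V/def2-TZVP//B3LYP-D3(BJ)/def2-SVP in the gas phase, in electronic energy, between the separate, relaxed molecules of the two sides. The blind forecast of -38.0 kcal/mol for the reaction energy in electronic energy between the separate, relaxed molecules of the two sides at ωB97M-V/def2-TZVP//B3LYP-D3(BJ)/def2-SVP in the gas phase was 14.9 kcal/mol too low.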